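How far along its path does the saddle point of this step lie, and does the step go with its class?

Let us take it patiently, from the bonds that have to be made and broken in the reaction as drawn, `C[SiH:6](C)[CH2:3][C:2](c1ccoc1)=[O:4]>>C[SiH:6](C)[O:4][C:2](c1ccoc1)=[CH2:3]`: Si6-O4 forms, and Si6-C3 breaks.

As drawn, from left to right, this step is a 1,3-shift of a silyl group from carbon to oxygen.

Now read each side atom by atom. The reactant, `C[SiH:6](C)[CH2:3][C:2](=[O:4])c1ccoc1`, is a ketone. Its carbonyl carbon, C2, has three neighbours: O4, C3 and a carbon of a furan ring. That furan ring is bonded through a ring carbon that has no bond to the ring oxygen. A furan ring has five ring atoms, one of them oxygen. C3 is a methylene group with two hydrogens, and it stands between C2 and Si6. Si6 has four neighbours: two methyl groups, one hydrogen and C3.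

The product, `[CH2:3]=[C:2]([O:4][SiH:6](C)C)c1ccoc1`, is a silyl enol ether. Si6 again has four neighbours, and the two methyl groups and the hydrogen stay on it, while O4 now takes the place that C3 held. O4 has two neighbours here, Si6 and C2. C3 is now a terminal methylene group, still with its two hydrogens, and it is bonded to C2 alone. C2 keeps its three neighbours, and the furan ring stays on it, unchanged as drawn.

So the bond changes read as follows. Si6-O4 forms, and Si6-C3 breaks. C3-C2 rises to a double bond, and C2-O4 drops to a single bond. The silyl group thus moves between the two atoms that flank C2, from the carbon end to the oxygen end of the same chain of three atoms. Neither side carries a formal charge, and each side is one neutral molecule.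

A bond's progress is the share made of its change in Wiberg bond order from end to end of the path; the energies, electronic, in the gas phase, at B3LYP-D3(BJ)/def2-SVP, count from the minimum at the reactant end of the path.

32.1 kcal/mol up to the saddle point, -6.4 kcal/mol from end to end of the path.

The saddle point in numbers: Si6-O4 1.95 Å (bond order 0.41) and Si6-C3 2.28 Å (bond order 0.38).

54%: so far, on the mean, the two forming and breaking bonds have come at the saddle point; over 136 steps of the class, computed alike, the median is 54%, and the middle eight tenths run from 52% to 55%: this step lies at that median.

Up to a reaction energy of -7.9 kcal/mol, their median, these steps make up the more downhill half, with saddle points at a median of 53%; the other half at 54%: within a point of each other: in this class the two halves do not part; this step is of the less downhill half.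

Three classes, computed alike and ordered by their median reaction energies, each with that median and, behind it, the median of how far the bonds have come at its saddle points: a 1,3-dipolar cycloaddition of a nitrile ylide to an alkyne, 69 steps: -89.7 kcal/mol, 17%; a 1,3-dipolar cycloaddition of a diazo compound to a thiocarbonyl group, 49 steps: -23.1 kcal/mol, 31%; this step's class, 136 steps: -7.9 kcal/mol, 54%.

In this step's class the bonds have come within 2 points of the class's median in eight of ten or more of the steps: so much to allow for on a next step of the class.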